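Student: How does the cyano group in `C[C@H:1]([C:7]#[N:8])CC=O` turn itself round to give `[C-]#[N+][C@@H](C)CC=O`, and how high is the climb?

Start with what the drawing shows. C1 is a carbon that bears four different things: a methyl group, a hydrogen, a methylene group that leads on to an aldehyde, and the cyano carbon C7. C7 is triply bonded to N8, and N8 has no other neighbour. In the product the same two atoms are still triply bonded to one another, but now N8 is attached to C1 and carries a formal positive charge, while C7 is terminal and carries a formal negative charge. Two bonds change. C1-C7 breaks. C1-N8 forms. With labels the whole change is `C[C@@H:1](CC=O)[C:7]#[N:8]>>C[C@@H:1](CC=O)[N+:8]#[C-:7]`. C1, C7 and N8 are the reacting atoms, and at the transition state they make a ring of three atoms. The methyl group and the aldehyde chain keep their bonds throughout.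

What would one expect from the structures alone? The forecaster pictured the cyano unit sliding sideways across C1 in a single event, so it expected no intermediate on the way. The forecaster reasoned that the nitrile should be the more stable isomer, so that the transition state should sit toward the product side. It reasoned that the old bond to C7 would have to stretch a good way before N8 could take over, so the breaking bond was expected to change ahead of the forming one. The forecaster thought the barrier would be set by the cost of stretching that strong bond, and it thought the alkyl groups on C1 should ease the cost by supporting positive charge there.

Now follow the path. Two conventions come in here: by bond order is meant the Wiberg bond order in the IAO basis, by charge the IAO charge, and what follows is electronic energy at B3LYP-D3(BJ)/def2-SVP in the gas phase wherever nothing else is named, with each barrier counted from the minimum at the reactant end of the path.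

On the reactant side of the top, look at how far N8 stands from C1 and at what remains of the bond to C7: 26% into the stretch of the path in which the bonds change, the electronic energy at B3LYP-D3(BJ)/def2-SVP in the gas phase stands at 55.4 kcal/mol above the minimum at the reactant end of the path; C1-N8 is 2.06 Å long (bond order 0.21), C1-C7 is 1.67 Å long (0.77).

Where is the top itself? According to the calculation, the transition state lies at 49% of the stretch of the path in which the bonds change. On its position: the blind forecast that the transition state would be late does not hold: judged by how far the bond changes have come, the transition state is central. The calculation gives a 62.1 kcal/mol barrier in electronic energy above the minimum at the reactant end of the path at B3LYP-D3(BJ)/def2-SVP in the gas phase. A second treatment on the same geometry gives a 57.0 kcal/mol barrier in electronic energy above the minimum at the reactant end of the path at ωB97M-V/def2-TZVP//B3LYP-D3(BJ)/def2-SVP in the gas phase. On the height: the blind forecast of 45.0 kcal/mol for the barrier in electronic energy above the minimum at the reactant end of the path at B3LYP-D3(BJ)/def2-SVP in the gas phase came out 17.1 kcal/mol too low.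

Beyond the top, look at the same two distances again, now with N8 as the atom close to C1: 75% into the stretch of the path in which the bonds change, the electronic energy at B3LYP-D3(BJ)/def2-SVP in the gas phase stands at 53.4 kcal/mol above the minimum at the reactant end of the path; C1-N8 is 1.65 Å long (bond order 0.73), C1-C7 is 2.11 Å long (0.19).

Is there any resting place between the two ends? On the course of the path: the blind forecast that the path would run in one stage holds: the path runs in one stage.

That leaves the question of sequence for the two bonds. The calculation locates each change on the path: C1-C7 is half changed at 44% of the stretch of the path in which the bonds change, and C1-N8 is half changed at 54% of that stretch. On the sequence: the blind forecast that C1-C7 would change before C1-N8 along the path has the numbers leaning in its favour: they put C1-C7 ahead, though not by enough on every measure for a firm call.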